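`COc1ccc([C@:1]2(C)[CH:6]=[CH:5][CH2:8][S:9]2(=O)=O)cc1>>COc1ccc(/[C:1](C)=[CH:6]/[CH:5]=[CH2:8])cc1.O=[S:9]=O`

`C[C@@:1]1(c2ccc(C(F)(F)F)cc2)[CH:6]=[CH:5][CH2:8][S:9]1(=O)=O>>C/[C:1](c1ccc(C(F)(F)F)cc1)=[CH:6]\[CH:5]=[CH2:8].O=[S:9]=O`

As drawn, from left to right, either reaction is a cheletropic loss of sulfur dioxide from a 3-sulfolene to a diene.

The single change between the two structures is the para substituent on the aryl ring: a methoxy group in the 4-methoxyphenyl member, a trifluoromethyl group in the 4-(trifluoromethyl)phenyl member. The rest of the two drawings is the same. Each reactant is a cyclic sulfone with a five-membered ring of one sulfur atom and four carbon atoms, and that ring contains one carbon-carbon double bond. The sulfur, S9, bears two oxygen atoms and is bonded to C1 and C8. C1 is a quaternary carbon: besides its ring bonds to S9 and C6, it bears a methyl group and the aryl ring. C6 and C5 share the ring double bond, and C8 is a methylene carbon. In both members, C1-S9 breaks and C8-S9 breaks. C1-C6 rises to a double bond, C5-C8 rises to a double bond, and C6-C5 drops to a single bond. The changed group stands on no reacting atom and on no neighbour of one: the aryl carbon next to C1 lies between it and C1, across the aromatic ring, at the para position. The products of each member are sulfur dioxide, which holds S9 and its two oxygen atoms, and a diene that keeps the methyl group and the aryl ring on C1.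

The numbers compared are electronic energies in the gas phase; the zero of both barriers is the reactant at its lowest located minimum; at 1.0 kcal/mol or less a gap counts as too close to call; the geometries come from B3LYP-D3(BJ)/def2-SVP for both levels.

At B3LYP-D3(BJ)/def2-SVP the barrier is 17.2 kcal/mol for the 4-methoxyphenyl member and 18.0 kcal/mol for the 4-(trifluoromethyl)phenyl member, a gap of 0.8 kcal/mol: too close to call.

At B3LYP-D3(BJ)/def2-TZVP, the 4-methoxyphenyl member has a barrier of 20.8 kcal/mol and the 4-(trifluoromethyl)phenyl member one of 21.9 kcal/mol: the 4-methoxyphenyl member has the lower barrier, by 1.1 kcal/mol.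

With the change of level the 4-methoxyphenyl member's barrier moves by +3.6 kcal/mol and the 4-(trifluoromethyl)phenyl member's by +3.9 kcal/mol; the 4-(trifluoromethyl)phenyl member's barrier less the 4-methoxyphenyl member's makes a gap of +0.8 kcal/mol before the change and of +1.1 kcal/mol after, a move of 0.3 kcal/mol.

Taking the counted pairs of the class together, 397 pairs of 293 reactions, by size, the median move is 5.1 kcal/mol for a barrier and 0.5 kcal/mol for a gap, and eight gaps of ten move by 1.2 kcal/mol or less; the order that is called at B3LYP-D3(BJ)/def2-SVP, in 225 pairs, stands at B3LYP-D3(BJ)/def2-TZVP in 183, is turned round in none and is too close to call in 42; the count takes in this pair too.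

Turning to a further pair of the class, carry the gap over from B3LYP-D3(BJ)/def2-SVP to B3LYP-D3(BJ)/def2-TZVP unchanged and allow 1.2 kcal/mol, which covers eight cases of ten; against a gap's 0.5 kcal/mol, a barrier's own median move is 5.1 kcal/mol: twice as much or more; these numbers are on the change of level alone, not on how true either level is.

With 0.3 kcal/mol, the move of this pair's gap lies within the allowance of 1.2 kcal/mol; and an order that cannot be called at B3LYP-D3(BJ)/def2-SVP is called at B3LYP-D3(BJ)/def2-TZVP: the lower barrier is the 4-methoxyphenyl member's.

How often such an estimate holds was counted on some computed cases of the class; for further cases it may hold less often.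

On the same geometries the more reliable ωB97M-V/def2-TZVP gives barriers of 31.8 kcal/mol for the 4-methoxyphenyl member and 32.5 kcal/mol for the 4-(trifluoromethyl)phenyl member.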